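The reactants `COC(OC)[C@H](C)[c:9]1[n:3][s:7][c:2](=O)[o:8]1` and `C[C@H](CC#N)[c:9]1[n:3][s:7][c:2](=O)[o:8]1` share a five-membered ring of C9, N3, S7, C2 and O8, with a carbonyl oxygen on C2. The dimethoxymethyl member reacts as `COC(OC)[C@H](C)[c:9]1[n:3][s:7][c:2](=O)[o:8]1>>COC(OC)[C@H](C)[C:9]#[N+:3][S-:7].O=[C:2]=[O:8]`, and the cyanomethyl member reacts in the same way. C9-O8 breaks and S7-C2 breaks, so the ring opens and carbon dioxide leaves. C9 and N3 end up joined by a triple bond, with a positive charge on N3 and a negative charge on S7. C9 bears a saturated stereocentre that carries a methyl group and the group that differs: dimethoxymethyl in one member, cyanomethyl in the other. The varied group is attached one atom away from C9, on no atom that gains or loses a bond.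

From the structures one would expect the group to reach the reacting atoms only through single bonds, never through conjugation. The forecaster reasoned that the barrier should depend on how well the forming fragment at C9 and N3 is stabilised. It judged both groups to be inductively withdrawing. The cyano group was thought to pull strongly from one methylene further out, and the two oxygen atoms of the other group from one bond closer, but this count was mistaken, as those oxygen atoms and the cyano carbon are the same number of bonds from C9. The forecaster concluded that these effects would be close to a wash. It also thought that weak contacts from those oxygen atoms might lower the dimethoxymethyl reactant slightly. The two barriers should then be effectively the same, with the cyanomethyl member very slightly lower.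

What follows is electronic energy at ωB97M-V/def2-TZVP on geometries from B3LYP-D3(BJ)/def2-SVP in the gas phase wherever nothing else is named, with each barrier counted from the reactant at its lowest located minimum. The blind forecast that the two barriers would come out about the same does not hold: the barrier in electronic energy above the reactant at its lowest located minimum at ωB97M-V/def2-TZVP//B3LYP-D3(BJ)/def2-SVP in the gas phase for the cyanomethyl member, 41.2 kcal/mol, is higher than that for the dimethoxymethyl member, 37.4 kcal/mol. In the calculation, the barrier in electronic energy above the reactant at its lowest located minimum at ωB97M-V/def2-TZVP//B3LYP-D3(BJ)/def2-SVP in the gas phase of the cyanomethyl member lies 3.8 kcal/mol above that of the dimethoxymethyl member. Turning to the size of the difference, the blind forecast of 0.6 kcal/mol for the gap between the two barriers in electronic energy above the reactant at its lowest located minimum at ωB97M-V/def2-TZVP//B3LYP-D3(BJ)/def2-SVP in the gas phase came out 3.2 kcal/mol too small.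

The transition states come next. C9 is the reacting atom next to the stereocentre, and C9-O8 is the breaking bond at that atom. The other bond to ask about is S7-C2. The charges are IAO charges and the bond orders are of Wiberg's kind, in the IAO basis, at B3LYP-D3(BJ)/def2-SVP. C9-O8 is further along than S7-C2 at the transition state of the dimethoxymethyl member, and at the transition state of the cyanomethyl member, S7-C2 is less advanced than C9-O8. As for the position on the path, the transition state is late in both members. The two members are about the same in the mean share of their change in bond order that the two breaking bonds have made, the charge on C9, the charge on S7, the charge on C2, the charge on O8 and the synchronicity, all at the transition state.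

The step ends in separated products, and the calculation finds that the reaction energy in electronic energy between the separate, relaxed molecules of the two sides at ωB97M-V/def2-TZVP//B3LYP-D3(BJ)/def2-SVP in the gas phase for the cyanomethyl member, 23.9 kcal/mol, is higher than that for the dimethoxymethyl member, 21.3 kcal/mol. With the method that supplied the geometries, the barrier in electronic energy above the reactant at its lowest located minimum at B3LYP-D3(BJ)/def2-SVP in the gas phase for the cyanomethyl member, 34.4 kcal/mol, is higher than that for the dimethoxymethyl member, 31.0 kcal/mol.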